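`CC(C)(C)[C:3]1=[C:6](C(=O)C(F)(F)F)[C:7](=[O:4])[C:9](=[O:8])[O:1]1`

A tert-butyl group sits on C3 and a trifluoroacetyl group on C6, the two ring carbons of the double bond in the reaction `CC(C)(C)[C:3]1=[C:6](C(=O)C(F)(F)F)[C:7](=[O:4])[C:9](=[O:8])[O:1]1>>CC(C)(C)[C:3]([C:6](C(=O)C(F)(F)F)=[C:7]=[O:4])=[O:1].[C-:9]#[O+:8]`. The step drawn here, read from left to right, is a loss of carbon monoxide from a furan-2,3-dione to an alpha-oxoketene. The reactant `CC(C)(C)[C:3]1=[C:6](C(=O)C(F)(F)F)[C:7](=[O:4])[C:9](=[O:8])[O:1]1` is a five-membered ring of O1, C3, C6, C7 and C9, with O1 as its one ring oxygen. C3 is bonded to O1, to C6 and to the quaternary carbon of the tert-butyl group. C6 is bonded to C3, to C7 and to the carbonyl carbon of the trifluoroacetyl group, whose trifluoromethyl group stands one atom further out. C7 bears the oxo oxygen O4 and C9 bears the oxo oxygen O8, so the two ring carbonyl groups are neighbours. C7 is a ketone carbon flanked by C6 and C9. C9 stands between C7 and O1, which makes it the carbonyl carbon of a cyclic ester. Two bonds break, O1-C9 and C9-C7, and both of them end at C9. The ring opens with their loss, and C9 leaves with O8 as carbon monoxide, `[C-:9]#[O+:8]`, in which C9-O8 rises to a triple bond. No bond forms between atoms that were unbonded in the reactant, and the remaining changes lie along the chain from O1 to C7. O1-C3 rises to a double bond, which leaves O1 as the oxygen of a ketone on C3, and that ketone carbon still carries the tert-butyl group. C6-C3 drops to a single bond. C7-C6 rises to a double bond, and C7, still bonded to O4, becomes the central carbon of the ketene unit. In the open-chain product `CC(C)(C)[C:3](=[O:1])[C:6](=[C:7]=[O:4])C(=O)C(F)(F)F`, C6 carries three carbon neighbours: the ketone carbon C3, the ketene carbon C7 and the carbonyl carbon of the trifluoroacetyl group. How far a bond has come means the share that it has made of its change in Wiberg bond order between the path's two ends; energies are electronic, at B3LYP-D3(BJ)/def2-SVP, in the gas phase, counted from the minimum at the reactant end of the path. 31.3 kcal/mol up to the saddle point, +16.2 kcal/mol from end to end of the path. At the saddle point O1-C9 measures 2.11 Å (bond order 0.21) and C9-C7 measures 2.10 Å (bond order 0.34). 70%: so far, on the mean, the two breaking bonds have come at the saddle point; over 158 steps of the class, computed alike, the median is 69%, and the middle eight tenths run from 65% to 74%: this step lies inside that span. Halved at the median of their reaction energies, +18.8 kcal/mol, these steps show a median of 67% at the saddle points of the less uphill half and of 72% in the other half: in this class the bonds have come less far at the saddle points of the less uphill steps; this step is of the less uphill half. Three classes computed alike, in the order of their median reaction energies, each with that median and with the median of how far the bonds have come at its saddle points: a 1,3-dipolar cycloaddition of a nitrone to an alkyne, 223 steps: -43.3 kcal/mol, 31%; a hetero-Diels-Alder reaction of a diene with a heterodienophile, 614 steps: -15.4 kcal/mol, 43%; this step's class, 158 steps: +18.8 kcal/mol, 69%. In 78 of every 100 steps of this step's class the bond that stands in O1-C9's place is further along at the saddle point than the one in C9-C7's, in 0 the other way round; in 22 the two are level or no call can be made; in this step O1-C9 is the further along. On a next step of this step's class allow for 5 points to either side of the class's median: eight of ten or more of its steps lie within that; less far the less uphill that next step is. On the same geometries the more reliable ωB97M-V/def2-TZVP gives this step a reaction energy of +8.8 kcal/mol. At ωB97M-V/def2-TZVP the median reaction energy for this step's class would be about +12 kcal/mol in place of +18.8 kcal/mol.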